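`C[C@:9]12[C@@H]([N+](=O)[O-])[C@H](C(F)(F)F)[C@H:1]([N:7]=[N:2]1)[N:8]=[N:6]2>>C[C:9]1=[N:2][N:7]=[CH:1][C@@H](C(F)(F)F)[C@@H]1[N+](=O)[O-].[N:8]#[N:6]`

`CC[C@@H]1[C@@H]([N+](=O)[O-])[C@:9]2(C)[N:2]=[N:7][C@H:1]1[N:8]=[N:6]2>>CC[C@@H]1[C@@H]([N+](=O)[O-])[C:9](C)=[N:2][N:7]=[CH:1]1.[N:8]#[N:6]`

Taken from left to right as drawn, each of the two reactions is a retro-Diels-Alder loss of dinitrogen from the bridged adduct of an azine and an alkene or allene.

The trifluoromethyl member and the ethyl member share the same bridged core and the same labelled atoms. On the left-hand side of each stands one bicyclic molecule whose bridgehead carbons are C9, which carries a methyl group, and C1, which carries a hydrogen. Three bridges join these two atoms: one runs through N2 and N7, one through N6 and N8, and the third through two ring carbons, of which the one bonded to C9 bears a nitro group. Each nitrogen bridge is drawn with a nitrogen-nitrogen double bond.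

The right-hand side of each holds two molecules: dinitrogen and a six-membered ring. Gone on this side are C9-N6 and N8-C1, the two bonds that tie N6 and N8 to the bridgeheads. N6-N8 rises to a triple bond in the dinitrogen. C9-N2 and C1-N7 each rise to a double bond, and N7-N2 drops to a single bond, which leaves C9, N2, N7 and C1 in a row within the ring, with a double bond at each end of the row.

The one group changed stands on the ring carbon bonded to C1: a trifluoromethyl group in the trifluoromethyl member, an ethyl group in the ethyl member. On both sides of both reactions that ring carbon is bonded to C1, so the group sits on the atom next to one whose bonds change.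

Reaction energies are ranked with their signs, the more negative being the lower, and not ranked at 1.0 kcal/mol or less apart; the four numbers rest on the structures optimised at B3LYP-D3(BJ)/def2-SVP; neither the kind of energy nor the medium changes: each number is an electronic reaction energy in the gas phase; one definition serves both members: right-hand side less left-hand side, taken between the separate, relaxed molecules of the two sides.

The trifluoromethyl member has a reaction energy of -34.6 kcal/mol at B3LYP-D3(BJ)/def2-SVP, the ethyl member one of -33.3 kcal/mol; the two differ by 1.3 kcal/mol, with the trifluoromethyl member the lower.

At B3LYP-D3(BJ)/def2-TZVP the reaction energy of the trifluoromethyl member is -40.0 kcal/mol and that of the ethyl member -38.9 kcal/mol; the two differ by 1.1 kcal/mol, with the trifluoromethyl member the lower.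

Subtracting the trifluoromethyl member's reaction energy from the ethyl member's gives the energy of a formal exchange: the ethyl member's reaction forwards, the trifluoromethyl member's backwards.

The shifts from B3LYP-D3(BJ)/def2-SVP to B3LYP-D3(BJ)/def2-TZVP are -5.4 kcal/mol (the trifluoromethyl member) and -5.6 kcal/mol (the ethyl member); the difference was +1.3 kcal/mol and becomes +1.1 kcal/mol: a change of 0.2 kcal/mol.

In this class, where 416 pairs of 385 reactions are counted, the median shift of a reaction energy is 5.7 kcal/mol in size, the median change of a difference 0.2 kcal/mol; eight in ten differences change by 0.5 kcal/mol or less; 191 pairs can be ranked at B3LYP-D3(BJ)/def2-SVP, and at B3LYP-D3(BJ)/def2-TZVP the ranking is unchanged in 182, reversed in none and lost, as too close, in 9; the pairs counted for the class include this pair.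

For one more pair from the class, carry the difference at B3LYP-D3(BJ)/def2-SVP over unchanged; eight times out of ten the difference at B3LYP-D3(BJ)/def2-TZVP lies within 0.5 kcal/mol of that; of the 191 ranked pairs the ranking survives in 182; a difference changes by 0.2 kcal/mol in the median, a reaction energy on its own shifts by 5.7 kcal/mol: at least twice as much; the counts compare one setting with the other and give no verdict on either level.

Carried over unchanged, this pair's difference would be off by 0.2 kcal/mol, within the 0.5 kcal/mol allowed; at B3LYP-D3(BJ)/def2-SVP as at B3LYP-D3(BJ)/def2-TZVP, the lower reaction energy belongs to the trifluoromethyl member.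

How often such an estimate holds was counted on some computed cases of the class; for further cases it may hold less often.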